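I start at the reactant end and write the step down: `C[N-:6][N+:8]#[C:5]C(F)(F)F.FC[C:2]#[CH:4]>>C[n:6]1[n:8][c:5](C(F)(F)F)[c:2](CF)[cH:4]1`. As drawn, from left to right, this step is a 1,3-dipolar cycloaddition of a nitrile imine to an alkyne.

I take the left molecule now, `C[N-:6][N+:8]#[C:5]C(F)(F)F`. A methyl group sits on N6, and N6 carries the negative charge. N8 carries the positive charge. N8 is joined to N6 by a single bond and to C5 by a triple bond. C5 bears the trifluoromethyl group. So the reacting chain of this molecule runs N6, N8, C5, three atoms long. I commit to that reading.

Now the right molecule, `[CH:4]#[C:2]CF`. C2 and C4 share a triple bond. C4 carries the terminal hydrogen. C2 carries the fluoromethyl group. That gives me a pair of carbons with two different ends.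

Next I match the ends against the drawn product. C5 is joined to C2 there, and N6 is joined to C4. So two bonds form: C5-C2 and N6-C4. They link the chain of three atoms to the pair of carbons, so a ring closes. The ring of the product as drawn has five atoms. Every atom on the left stands on the right as well. N6 keeps its methyl group, and C4 keeps its hydrogen. C5 and C2 are neighbours in the ring, so the trifluoromethyl and fluoromethyl groups stand on adjacent ring atoms. The formal charges on N6 and N8 are gone in the drawing. C5-N8 and C2-C4, both triple on the left, now lie inside the ring. That settles what I can read off the structures.

I fix my terms now. What follows is electronic energy at B3LYP-D3(BJ)/def2-SVP in the gas phase, with each barrier counted from the complex of the two partners, wherever nothing else is named. By bond order is meant the Wiberg bond order in the IAO basis, by charge the IAO charge.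

Where does the transition state lie? The transition state comes at 21% of the stretch of the path in which the bonds change. I look there at C5 and C2, and at N6 and C4. 21% of the way along the stretch of the path in which the bonds change, the electronic energy at B3LYP-D3(BJ)/def2-SVP in the gas phase lies 7.0 kcal/mol above the complex of the two partners; C5-C2 measures 2.38 Å (bond order 0.20), N6-C4 measures 2.40 Å (0.19).

How high is the barrier? The climb comes out as a 7.0 kcal/mol barrier in electronic energy above the complex of the two partners at B3LYP-D3(BJ)/def2-SVP in the gas phase. Beside it I set a 9.7 kcal/mol barrier in electronic energy above the complex of the two partners at ωB97M-V/def2-TZVP//B3LYP-D3(BJ)/def2-SVP in the gas phase.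

How far have the bond changes come at the transition state? Judged by how far the bond changes have come at the transition state, 15% on average (under 40% early, over 60% late), the transition state is early; the per cent of the stretch says where it lies on the way, which is another measure. The path has a single stage.

I go on along the path and look at C5-C2 and N6-C4 once more. 100% of the way along the stretch of the path in which the bonds change, the electronic energy at B3LYP-D3(BJ)/def2-SVP in the gas phase lies 90.7 kcal/mol below the complex of the two partners; C5-C2 measures 1.48 Å (bond order 1.23), N6-C4 measures 1.40 Å (1.21).

At 100% of that stretch the path is not yet at its end: the energy there lies 23.2 kcal/mol above the minimum at the product end of the path. The calculation gives a reaction energy that comes to -113.9 kcal/mol in electronic energy between the minima at the two ends of the path at B3LYP-D3(BJ)/def2-SVP in the gas phase.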